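`Clc1ccc([CH:2]=[N+:1]=[N-:6])cc1.FC(F)[C:8]#[CH:3]`

A para-chlorophenyl group and a hydrogen sit on C2, the carbon end of the diazo compound `Clc1ccc([CH:2]=[N+:1]=[N-:6])cc1`. From C2 the diazo unit runs through N1, which carries a formal positive charge, to N6, which carries a formal negative charge. Its partner is `FC(F)[C:8]#[CH:3]`, an alkyne with a difluoromethyl group on C8 and a hydrogen on C3. The product side is `FC(F)[C:8]1=[CH:3][N:6]=[N:1][C@H:2]1c1ccc(Cl)cc1`. The step drawn here, read from left to right, is a 1,3-dipolar cycloaddition of a diazo compound to an alkyne.

Two bonds form: C2-C8 and N6-C3. C2-C8 joins the carbon that bears the para-chlorophenyl group to the alkyne carbon that bears the difluoromethyl group. N6-C3 joins the end nitrogen of the diazo unit to the alkyne carbon that bears the hydrogen. No atom leaves either molecule. The new ring has five atoms, in the order C2, N1, N6, C3, C8, and two of them are neighbouring nitrogens. C2-N1 drops to a single bond. C8-C3 drops to a double bond. The product has no formal charge on N1 or N6. C2 now holds four different groups: its hydrogen, the para-chlorophenyl group, N1 and C8. The product is drawn as one mirror form at that centre. The para-chlorophenyl and difluoromethyl groups stand on neighbouring ring atoms, C2 and C8.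

The geometries come from B3LYP-D3(BJ)/def2-SVP and stay the same at both levels; the energies are electronic, in the gas phase; a reaction energy is the difference between the separate, relaxed molecules of the two sides. This step's reaction energy is -53.8 kcal/mol at B3LYP-D3(BJ)/def2-SVP and -56.5 kcal/mol at ωB97M-V/def2-TZVP; that is a shift of -2.7 kcal/mol. In this class, with 479 steps counted, the median shift is -2.4 kcal/mol and eight of ten fall between -4.2 kcal/mol and -0.6 kcal/mol; among those counted, this step lies inside that span. Given a further step of the class, take 2.4 kcal/mol off the value at B3LYP-D3(BJ)/def2-SVP, and the result estimates that step's reaction energy at ωB97M-V/def2-TZVP, usually to within 1.8 kcal/mol (how far that span reaches from its median); such a margin covers the move from one level to the other and says nothing of the error left at the second. Worked on this step, -53.8 kcal/mol less 2.4 kcal/mol makes -56.2 kcal/mol; the value computed at ωB97M-V/def2-TZVP is -56.5 kcal/mol; the difference, 0.3 kcal/mol, is inside the margin.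

How often such an estimate holds was counted on some computed cases of the class; for further cases it may hold less often.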